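Let us put both partners on the whiteboard and read them before we ask for any energy. The diene `[CH2:8]=[CH:1][C:9](=[CH2:5])Cl` carries a chlorine on C9, one of its two inner carbons; C1 is the other inner carbon, and the two methylene ends are C8 and C5. The quinone `O=C1[CH:6]=[CH:7]C(=O)C(F)=C1` has two ring double bonds. One of them bears the fluorine, and that one stays as drawn. The reacting one is C7-C6, each of its carbons holding a hydrogen and each standing next to a carbonyl group; the carbonyl beside C7 is also the one next to the fluorinated carbon.

What must happen? C8-C7 forms and C5-C6 forms. C8-C1 drops to a single bond, C9-C5 drops to a single bond, C7-C6 drops to a single bond, and C1-C9 rises to a double bond. At the saddle point the reacting atoms form a ring of six atoms, in the exo shape, and the product is `O=C1C=C(F)C(=O)[C@@H]2CC=C(Cl)C[C@H]12`.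

Now the question we came for. How high is the barrier, and which number do we mean when we say that word? We fix a convention: the level is ωB97M-V/def2-TZVP//B3LYP-D3(BJ)/def2-SVP in the gas phase and the energies are given in electronic energy, unless something else is named; a barrier is counted from the separated molecules. With it, this saddle point has a barrier of 16.1 kcal/mol in electronic energy above the separated molecules at ωB97M-V/def2-TZVP//B3LYP-D3(BJ)/def2-SVP in the gas phase.

What does the kind of energy do to that figure? We go one kind at a time. With the vibrations at rest included we get a barrier of 17.6 kcal/mol in electronic energy with zero-point energy above the separated molecules at ωB97M-V/def2-TZVP//B3LYP-D3(BJ)/def2-SVP in the gas phase. The enthalpy of activation is the difference in heat content between the transition state and the starting point of the count, thermal terms included. For our pair it comes out as a barrier of 17.0 kcal/mol in enthalpy above the separated molecules at ωB97M-V/def2-TZVP//B3LYP-D3(BJ)/def2-SVP in the gas phase. Next comes the free energy, where the computed value is a barrier of 30.9 kcal/mol in free energy (harmonic, 1 atm) above the separated molecules at ωB97M-V/def2-TZVP//B3LYP-D3(BJ)/def2-SVP in the gas phase. How are the low modes handled? Treated the other way, they leave us with a barrier of 31.6 kcal/mol in free energy (low modes after Grimme, 1 atm) above the separated molecules at ωB97M-V/def2-TZVP//B3LYP-D3(BJ)/def2-SVP in the gas phase. And the standard state? Changing it gives a barrier of 29.7 kcal/mol in free energy (low modes after Grimme, 1 M) above the separated molecules at ωB97M-V/def2-TZVP//B3LYP-D3(BJ)/def2-SVP in the gas phase.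

The remaining question is from where we count. The two partners form a complex on the way to the saddle point, and that complex is a starting point of its own. Counted from there, the calculation finds a barrier of 19.7 kcal/mol in electronic energy above the complex of the two partners at ωB97M-V/def2-TZVP//B3LYP-D3(BJ)/def2-SVP in the gas phase. In free energy the same zero yields a barrier of 22.1 kcal/mol in free energy (low modes after Grimme, 1 atm) above the complex of the two partners at ωB97M-V/def2-TZVP//B3LYP-D3(BJ)/def2-SVP in the gas phase. How far apart do the two zeros lie at the level of the geometry itself? There, counted from the complex of the two partners the barrier in electronic energy at B3LYP-D3(BJ)/def2-SVP in the gas phase is 6.0 kcal/mol higher than counted from the separated molecules. One caution: in a basis of this size each partner borrows the other's basis functions once the two are close, which lowers the complex and the transition state by a few kcal/mol against the separated molecules (basis-set superposition).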